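Ethyl and methyl groups share one ring carbon in this reactant, a second methyl group sits on the neighbouring ring carbon, and a carbonyl carbon stands on the other side: `CC[C@@:7]1(C)[C:3](=O)[CH:4]=[C:5]1C>>CC/[C:7](C)=[C:5](\C)[CH:4]=[C:3]=O`. As drawn, from left to right, this step is an electrocyclic ring opening of a cyclobutenone to a vinylketene.

How is the reactant built? Its ring holds four carbon atoms. The ring runs from C3 to C4, on to C5, on to C7 and back to C3. C3 is the carbonyl carbon, double-bonded to its oxygen. C4 carries one hydrogen and is double-bonded to C5, and C5 bears a methyl group. C7 stands between C5 and C3 and bears the ethyl group and the other methyl group. It is quaternary, and its four neighbours all differ: the reactant is drawn as one stereoisomer at this carbon.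

Which bonds change? C3-C7 breaks, and the ring opens there. C3-C4 rises to a double bond. C4-C5 drops to a single bond. C5-C7 rises to a double bond. One bond breaks, no new bond forms, and three bonds change their order.

What is new in the product? An open chain stands in place of the ring. C3 now bears two double bonds, one to oxygen and one to C4. C7 is a stereocentre no longer: it bears its ethyl and methyl groups at one end of the double bond to C5.

What stays in place? The ethyl group, the two methyl groups, the hydrogen on C4 and the oxygen on C3 all remain on the atoms that carry them in the reactant.

On geometries from B3LYP-D3(BJ)/def2-SVP throughout: electronic energies in the gas phase, with barriers from the reactant at its lowest located minimum. +1.1 kcal/mol: by so much this step's barrier moves from M06-2X/def2-TZVP, 32.4 kcal/mol, to ωB97M-V/def2-TZVP, 33.5 kcal/mol. Among the 578 steps of its class computed alike the median move is +0.8 kcal/mol; between +0.4 kcal/mol and +1.2 kcal/mol lie eight of ten: this step lies inside that span. Add the class's median to a barrier at M06-2X/def2-TZVP: in eight of ten or more of these steps the sum lay within 0.4 kcal/mol of the barrier at ωB97M-V/def2-TZVP; on a next step of the class allow for as much. This step's own sum, 33.2 kcal/mol, misses its barrier at ωB97M-V/def2-TZVP by 0.3 kcal/mol: within the allowance.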